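`Clc1ccc([C:8]#[N+:1][S-:3])cc1.O=C[CH:6]=[CH2:7]>>O=C[C@H:6]1[S:3][N:1]=[C:8](c2ccc(Cl)cc2)[CH2:7]1`

`Clc1ccc([C:8]#[N+:1][S-:3])cc1.c1coc([CH:6]=[CH2:7])n1>>Clc1ccc([C:8]2=[N:1][S:3][C@@H:6](c3ncco3)[CH2:7]2)cc1`

Taken from left to right as drawn, the one reaction is a 1,3-dipolar cycloaddition of a nitrile sulfide to an alkene and so is the other.

The formyl member and the oxazol-2-yl member share their nitrile sulfide: on the left-hand side of each stands a chain of C8, N1 and S3, with a triple bond C8-N1, a formal positive charge on N1, a formal negative charge on S3 and a para-chlorophenyl ring on C8. Beside it stands an alkene with a double bond C7-C6, in which C7 is a terminal methylene carbon. For the formyl member this alkene is `O=C[CH:6]=[CH2:7]`, and for the oxazol-2-yl member it is `c1coc([CH:6]=[CH2:7])n1`. The right-hand side of each reaction holds one molecule, `O=C[C@H:6]1[S:3][N:1]=[C:8](c2ccc(Cl)cc2)[CH2:7]1` for the formyl member and `Clc1ccc([C:8]2=[N:1][S:3][C@@H:6](c3ncco3)[CH2:7]2)cc1` for the oxazol-2-yl member: a five-membered ring of C6, S3, N1, C8 and C7, drawn without formal charges. Two bonds are new on the right-hand side, C8-C7 and S3-C6. The triple bond C8-N1 is drawn there as a double bond, and C7-C6 drops to a single bond. No connection between two atoms is gone altogether. The one group that is changed stands on C6: a formyl group in the formyl member, and in the oxazol-2-yl member an oxazol-2-yl ring, joined to C6 through its carbon atom between ring oxygen and ring nitrogen. On the left-hand side the group therefore sits directly on an atom whose bonds change, and on the right-hand side it sits on that same atom, now the ring carbon bonded to S3 and C7.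

The four reaction energies are electronic energies, computed for the gas phase; reactants and products keep the structures optimised at B3LYP-D3(BJ)/def2-SVP, at whichever level their energy is computed; for both members the reaction energy is taken between the separate, relaxed molecules of the two sides, right-hand side less left-hand side; which member has the lower, that is the more negative, reaction energy is said only for differences above 1.0 kcal/mol.

The reaction energies at B3LYP-D3(BJ)/def2-SVP are -43.7 kcal/mol (the formyl member) and -42.2 kcal/mol (the oxazol-2-yl member), so that the formyl member lies 1.5 kcal/mol lower.

At B3LYP-D3(BJ)/def2-TZVP the formyl member shows a reaction energy of -39.9 kcal/mol, the oxazol-2-yl member one of -38.8 kcal/mol: the formyl member is lower in reaction energy by 1.1 kcal/mol.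

On paper, the oxazol-2-yl member's reaction forwards and the formyl member's backwards add up to an exchange, whose energy is the oxazol-2-yl member's reaction energy less the formyl member's.

Between B3LYP-D3(BJ)/def2-SVP and B3LYP-D3(BJ)/def2-TZVP the shifts in reaction energy are +3.8 kcal/mol for the formyl member, +3.4 kcal/mol for the oxazol-2-yl member: the difference goes from +1.5 kcal/mol to +1.1 kcal/mol, a change of 0.4 kcal/mol.

The count for this class covers 1,131 pairs built from 621 reactions: by size, reaction energies shift by 3.6 kcal/mol in the median and differences change by 0.5 kcal/mol; eight in ten differences change by no more than 1.1 kcal/mol; a lower member can be named at B3LYP-D3(BJ)/def2-SVP in 879 pairs: at B3LYP-D3(BJ)/def2-TZVP the same member is lower in 820, the other in none, and the call is too close in 59; this pair was itself counted.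

Looking ahead to the next pair of this class, take the difference at B3LYP-D3(BJ)/def2-TZVP to be its value at B3LYP-D3(BJ)/def2-SVP: within 1.1 kcal/mol of that value eight times out of ten; the ranking is kept in 820 of 879 ranked pairs; single reaction energies are shifted at least twice as much, 3.6 kcal/mol against 0.5 kcal/mol in the median; agreement between the two settings is counted; the accuracy of either level is a separate matter.

Carried over unchanged, this pair's difference would be off by 0.4 kcal/mol, within the 1.1 kcal/mol allowed; the ranking is the same both times: the formyl member lies lower at B3LYP-D3(BJ)/def2-SVP and at B3LYP-D3(BJ)/def2-TZVP.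

How often such an estimate holds was counted on some computed cases of the class; for further cases it may hold less often.

On the same geometries the more reliable ωB97M-V/def2-TZVP gives reaction energies of -51.6 kcal/mol for the formyl member and -51.1 kcal/mol for the oxazol-2-yl member.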